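`C[C@H:7](C1CC1)/[CH:5]=[CH:1]\[CH:2]=[CH2:4]`

When a hydrogen moves from C7 to C4 along a diene, does the geometry of the new double bond at C7-C5 change the height of the barrier?

Start with the molecule, `C[C@H:7](C1CC1)/[CH:5]=[CH:1]\[CH:2]=[CH2:4]`. C7 carries H7, a methyl group and a cyclopropyl group, and it is joined to C5. The C5-C1 bond is double, the C1-C2 bond is single and the C2-C4 bond is double, with C4 as a methylene end. The drawing puts C7 and C2 on the same side of the C5-C1 double bond. The cyclopropyl ring has three carbons, and none of its bonds changes in this reaction.

Now the bonds that do change. H7 has to leave C7 and finish on C4: H7-C7 breaks and H7-C4 forms, in the same step. The chain then reorganises. C7-C5 rises to a double bond, C5-C1 drops to a single bond, C1-C2 rises to a double bond and C2-C4 drops to a single bond. C4 ends up as a methyl group.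

The fork lies at C7. This carbon holds two different groups, methyl and cyclopropyl. The new C7-C5 double bond has two possible geometries. The ZZ-alkenes path is `C[C@H:7](C1CC1)/[CH:5]=[CH:1]\[CH:2]=[CH2:4]>>C/[C:7](C1CC1)=[CH:5]/[CH:1]=[CH:2]\[CH3:4]` and ends in `C/C=C\C=C(\C)C1CC1`. The EZ-alkenes path is `C[C@@H:7](C1CC1)/[CH:5]=[CH:1]\[CH:2]=[CH2:4]>>C/[C:7](C1CC1)=[CH:5]\[CH:1]=[CH:2]/[CH3:4]` and ends in `[CH3:4]/[CH:2]=[CH:1]\[CH:5]=[C:7](/C)C1CC1`; its start, `[CH2:4]=[CH:2]/[CH:1]=[CH:5]\[C@@H:7](C)C1CC1`, is drawn with the opposite handedness at C7. The two drawn starts are mirror images, and either enantiomer can take either path. In both drawn products the C1-C2 double bond has C5 and C4 on the same side. A chemist holding the two drawings sees the same atoms, the same changing bonds and one difference at the finish.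

That leaves three open questions. Where does H7 stand between its two carbons at each transition state? How high is each barrier? Does the geometry at C7-C5 show up in the reaction energy?

Follow the ZZ-alkenes path first. The bond orders are of Wiberg's kind, in the IAO basis, at B3LYP-D3(BJ)/def2-SVP. For H7 between its two carbons, H7-C4 at the ZZ-alkenes transition state, 1.43 Å, and H7-C7, 1.44 Å, are about the same. And the progress of those two bonds? At the ZZ-alkenes transition state, H7-C7 and H7-C4 are about equally far along.

Now the EZ-alkenes path. For H7 on this path, H7-C4 at the EZ-alkenes transition state, 1.44 Å, and H7-C7, 1.44 Å, are about the same. As for the progress, at the EZ-alkenes transition state, H7-C7 and H7-C4 are about equally far along.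

Where does the transition state stand along the reaction? The transition state is central in both paths.

Next come the barriers. The level is ωB97M-V/def2-TZVP//B3LYP-D3(BJ)/def2-SVP in the gas phase and the energies are given in electronic energy, unless something else is named; a barrier is counted from the reactant at its lowest located minimum. Setting the two paths side by side, going from the EZ-alkenes path to the ZZ-alkenes path lowers the barrier in electronic energy above the reactant at its lowest located minimum at ωB97M-V/def2-TZVP//B3LYP-D3(BJ)/def2-SVP in the gas phase by 1.4 kcal/mol, from 39.5 kcal/mol to 38.1 kcal/mol. On these barriers, the ZZ-alkenes path is favoured over the EZ-alkenes path, of the paths computed.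

What can be seen at the two saddle points themselves? Laid next to each other, the two paths are about the same in the H7-C4 distance, the H7-C7 distance, the mean share of their change in bond order that the two forming and breaking bonds have made and the synchronicity, all at the transition state.

That leaves the finish, where the two drawn products differ at C7-C5 and nowhere else. What does the calculation give for the energy of each reaction as a whole? The reaction energy in electronic energy between the separate, relaxed molecules of the two sides at ωB97M-V/def2-TZVP//B3LYP-D3(BJ)/def2-SVP in the gas phase on the EZ-alkenes path, -3.3 kcal/mol, and that on the ZZ-alkenes path, -2.8 kcal/mol, are about the same.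

The method that built the geometries gives its own pair of barriers. The barrier in electronic energy above the reactant at its lowest located minimum at B3LYP-D3(BJ)/def2-SVP in the gas phase on the ZZ-alkenes path, 34.3 kcal/mol, is lower than that on the EZ-alkenes path, 35.9 kcal/mol.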